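Let us put the two structures on the board and begin where the forecaster began. The forecaster thought at once of a thermal closure of two pi systems into a small ring, and it reasoned that such a closure would be orbitally disfavoured. The barrier was therefore expected to be high. The forecaster argued that the unsubstituted alkene end would attack the carbonyl carbon, and it reasoned that the methyl group would stabilise positive charge growing on the neighbouring carbon. The carbon-carbon contact was expected to be the tighter of the two at the saddle point, and the carbon-oxygen contact was expected to be the longer one. The forecaster judged that trading two pi bonds for two sigma bonds in a small ring would release only a limited amount of energy, so the transition state should lie in the middle of the path.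

Now we read the drawing for ourselves. The whole step is `O[CH:4]=[O:1].C[CH:3]=[CH2:8]>>C[CH:3]1[O:1][CH:4](O)[CH2:8]1`. To keep names straight, partner A is `[CH2:8]=[CH:3]C`, which bears C3 and C8, and partner B is `[O:1]=[CH:4]O`, which bears O1 and C4. Two bonds form, C8-C4 and C3-O1. The product `C[CH:3]1[CH2:8][CH:4](O)[O:1]1` is a ring of four atoms that carries a methyl group on C3 and a hydroxyl group on C4. In the same step C3-C8 drops to a single bond, and so does C4-O1.

We turn to the geometry of the saddle point, where the reacting atoms form a ring of four atoms. The optimised structure has a C8-C4 distance of 1.91 Å at the transition state. On the carbon-carbon contact, the forecast of 1.95 Å for C8-C4 came out 0.04 Å too long, which counts as a hit. Across the ring we find a C3-O1 distance of 2.04 Å. The forecast of 2.25 Å for C3-O1 came out 0.21 Å too long. For reference, the finished ring shows a C8-C4 distance of 1.54 Å at the product end of the path and a C3-O1 distance of 1.45 Å.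

How far have the bonds come? A word on conventions: bond orders are Wiberg bond orders in the IAO basis and charges are IAO charges, at B3LYP-D3(BJ)/def2-SVP. Counted that way, C8-C4 has covered 51% of the way to its product bond order at the transition state, and C3-O1 has covered 34% of the way to its product bond order. The two pi bonds are caught with a bond order of 1.27 for C3-C8 and a bond order of 1.26 for C4-O1. Averaging over the new bonds, the two forming bonds have made 42% of their change in bond order on average. As to where the saddle point sits, the blind forecast that the transition state would be central holds: the saddle point is central.

Next we ask what the climb costs, and we need one more convention: unless something else is named, an energy here is an electronic energy at M06-2X/def2-TZVP on geometries from B3LYP-D3(BJ)/def2-SVP in the gas phase, and a barrier is counted from the separated molecules. We can split the climb at the geometry level, where the 11.8 kcal/mol of electronic energy to distort partner A, the 22.7 kcal/mol of electronic energy to distort partner B and the electronic interaction energy of 18.5 kcal/mol between them add up to the barrier of 53.0 kcal/mol in electronic energy above the separated molecules at B3LYP-D3(BJ)/def2-SVP in the gas phase. Between the two molecules, the electronic distortion energy of partner B at B3LYP-D3(BJ)/def2-SVP in the gas phase, 22.7 kcal/mol, is larger than that of partner A, 11.8 kcal/mol. With the bigger basis, the calculation arrives at a barrier in electronic energy above the separated molecules at M06-2X/def2-TZVP//B3LYP-D3(BJ)/def2-SVP in the gas phase that comes to 55.3 kcal/mol. For the height, the blind forecast of 45.0 kcal/mol for the barrier in electronic energy above the separated molecules at M06-2X/def2-TZVP//B3LYP-D3(BJ)/def2-SVP in the gas phase came out 10.3 kcal/mol too low.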